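Both partners carry their distinguishing groups directly on the atoms that must react. One of them, `[CH:2]#[N+:1][NH-:8]`, is a chain of three heavy atoms: C2 bears one hydrogen and is triple-bonded to N1, N1 carries a formal positive charge, and N8 at the other end bears one hydrogen and a formal negative charge. The other, `Fc1ccc([C:7]#[CH:6])cc1`, is a terminal alkyne whose two reacting carbons differ as drawn: C6 bears a hydrogen, and C7 bears the fluorophenyl ring. The fluorine stands on that ring, para to the position that holds C7.

The ends of the chain are thus a carbon and a nitrogen, and the ends of the alkyne are a carbon with a ring and a carbon with a hydrogen. Two pairings are possible, and each closes a five-membered ring. One pairing is `[CH:2]#[N+:1][NH-:8].Fc1ccc([C:7]#[CH:6])cc1>>Fc1ccc(-[c:7]2[cH:2][n:1][nH:8][cH:6]2)cc1`. There C2-C7 forms and N8-C6 forms, and the product `Fc1ccc(-[c:7]2[cH:2][n:1][nH:8][cH:6]2)cc1` has the fluorophenyl ring on C7, flanked by C2 and C6, each of which carries a hydrogen. The other pairing is `[CH:2]#[N+:1][NH-:8].Fc1ccc([C:7]#[CH:6])cc1>>Fc1ccc(-[c:7]2[nH:8][n:1][cH:2][cH:6]2)cc1`. There C2-C6 forms and N8-C7 forms, and the product `Fc1ccc(-[c:7]2[cH:6][cH:2][n:1][nH:8]2)cc1` has the fluorophenyl ring on C7, directly bonded to N8, which keeps its hydrogen. The atoms are the same in both cases; what differs is which end of the chain meets which end of the alkyne.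

For the description of the transition states, by bond order is meant the Wiberg bond order in the IAO basis, by charge the IAO charge, at B3LYP-D3(BJ)/def2-SVP. Three things stay open. How far have the new bonds come at each transition state? How high is each barrier? And in what respects do the two transition states differ?

Both transition states contain a ring of five reacting atoms. Where C7 meets C2, the optimised structure has lengths of 2.34 Å for C2-C7 and 2.37 Å for N8-C6 at the transition state of the substituted carbon at carbon path. Where C6 meets C2, the saddle point shows lengths of 2.31 Å for C2-C6 and 2.49 Å for N8-C7 at the transition state of the substituted carbon at nitrogen path.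

Energies come next, and the level is ωB97M-V/def2-TZVP//B3LYP-D3(BJ)/def2-SVP in the gas phase and the energies are given in electronic energy, unless something else is named; a barrier is counted from the separated molecules. From the substituted carbon at carbon path to the substituted carbon at nitrogen path the barrier in electronic energy above the separated molecules at ωB97M-V/def2-TZVP//B3LYP-D3(BJ)/def2-SVP in the gas phase goes down by 1.1 kcal/mol, from 10.0 kcal/mol to 8.9 kcal/mol. The substituted carbon at nitrogen path is favoured over the substituted carbon at carbon path, of the paths computed. For the closed rings, the calculation has a reaction energy of -110.1 kcal/mol in electronic energy between the separate, relaxed molecules of the two sides at ωB97M-V/def2-TZVP//B3LYP-D3(BJ)/def2-SVP in the gas phase on the substituted carbon at carbon path. Beside it stands a reaction energy of -111.1 kcal/mol in electronic energy between the separate, relaxed molecules of the two sides at ωB97M-V/def2-TZVP//B3LYP-D3(BJ)/def2-SVP in the gas phase on the substituted carbon at nitrogen path.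

Where along the reaction do the two saddle points lie? On that question, the transition state is early in both paths. Taking the two new bonds of the pairing of C7 with C2, C2-C7 and N8-C6 are about equally far along at the transition state of the substituted carbon at carbon path.

The alkyne carbons raise a further question: how is charge placed on them in each structure? The calculation places a charge of -0.06 e on C7 at the transition state of the substituted carbon at carbon path and a charge of -0.20 e on C6. The rival saddle point carries a charge of -0.03 e on C7 at the transition state of the substituted carbon at nitrogen path and a charge of -0.23 e on C6. Turning to the ends of the chain, the two paths are about the same in the charge on C2 and the charge on N8, all at the transition state.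

One further comparison concerns the same two saddle points: the barrier in electronic energy above the separated molecules at B3LYP-D3(BJ)/def2-SVP in the gas phase on the substituted carbon at nitrogen path, 5.6 kcal/mol, is lower than that on the substituted carbon at carbon path, 7.4 kcal/mol.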